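Which bonds have to be made and broken in `C[N-:3][N+:8]#[C:2]c1ccc([N+](=O)[O-])cc1.[CH:6]#[CH:4]>>C[n:3]1[n:8][c:2](-c2ccc([N+](=O)[O-])cc2)[cH:6][cH:4]1`, and what does each labelled atom carry?

The step drawn here, read from left to right, is a 1,3-dipolar cycloaddition of a nitrile imine to an alkyne.

Two bonds have to be made, C2-C6 and N3-C4, and no bond breaks outright. C2-N8, a triple bond in the nitrile imine, drops to a double bond. C6-C4, the triple bond of the alkyne, drops to a double bond as well.

Start with the nitrile imine. Its reacting part is the chain N3, N8, C2, with N8 in the middle. N3 carries a methyl group and a formal negative charge. N8 carries a formal positive charge and has no substituent. C2 carries a phenyl ring, and that ring bears a nitro group in the para position relative to C2.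

The alkyne has two carbons, C6 and C4, and each of them carries one hydrogen and nothing else.

The two ends of the chain are the atoms that take up new partners: C2 bonds to C6, and N3 bonds to C4. N8 forms no new bond. In the product these five atoms make one five-membered ring, in the sequence N3, N8, C2, C6, C4 and back to N3. The formal charges on N3 and N8 are absent from the drawing of the product, which is neutral at every ring atom.

A barrier is counted from the separated molecules; every barrier here is an electronic energy at B3LYP-D3(BJ)/def2-SVP; a solvent model enters by single points alone, on the geometries optimised in the gas phase. This step's barrier is 3.6 kcal/mol in the gas phase and 5.5 kcal/mol in a conductor-like polarizable continuum model of acetonitrile: a change of +1.9 kcal/mol. Across the 341 steps counted in this class, the median shift of the barrier is +2.1 kcal/mol; eight of ten lie between +1.3 kcal/mol and +3.1 kcal/mol; this step, itself counted, lies within that span. As for a further step of this class, add 2.1 kcal/mol to the value in the gas phase, and the result estimates that step's barrier in the conductor-like model of acetonitrile, in most cases within 1.0 kcal/mol (so far does the span reach from its median); the margin takes up the spread of the shift: how near a continuum model comes to a real solvent is another matter. For the step at hand, 3.6 kcal/mol plus 2.1 kcal/mol gives 5.7 kcal/mol; computed in the conductor-like model of acetonitrile, the barrier is 5.5 kcal/mol, and that leaves 0.2 kcal/mol, inside the margin; the barrier in the gas phase, left as it is, lies 1.9 kcal/mol from the value computed in the conductor-like model of acetonitrile.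

How often such an estimate holds was counted on some computed cases of the class; for further cases it may hold less often.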